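Start with what the drawing of `C#[C:4]/[C:9](N)=[N:8]\[CH2:5][CH3:6]` shows. C9 carries an amino group, the ethynyl group through C4, and a double bond to N8. N8 carries the ethyl group: its methylene end is C5, and its methyl end is C6, which holds H6. The products as drawn are `C=C`, `N#CN` and `C#C`.

What has to change to get there? Three bonds break: C6-H6, C5-N8 and C9-C4. One bond forms: C4-H6. C5-C6 rises to a double bond, and C9-N8, a double bond in the reactant, is a triple bond in `N#CN`. At the saddle point the reacting atoms form a ring of six atoms.

Where was that saddle point found? It and the minima on both sides were optimised at B3LYP-D3(BJ)/def2-SVP, and every other level used for it is a single point on those geometries. So what has to be known is how far the barrier differs from level to level, and how far the reaction energy does.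

A convention comes before any number: energies are given in electronic energy at B3LYP-D3(BJ)/def2-SVP in the gas phase, unless something else is named, and a barrier is counted from the minimum at the reactant end of the path.

First the dispersion term. What does it do to the barrier? At B3LYP-D3(BJ)/def2-SVP, in electronic energy, the D3(BJ) dispersion term lowers the barrier, counted from the minimum at the reactant end of the path, by 1.2 kcal/mol.

One further level remains. What does going to it do to the barrier? Set against B3LYP-D3(BJ)/def2-SVP, ωB97M-V/def2-TZVP//B3LYP-D3(BJ)/def2-SVP raises the barrier, counted from the minimum at the reactant end of the path, by 8.3 kcal/mol, both in electronic energy in the gas phase.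

Those are differences. How high is the barrier itself? For this saddle point, the barrier in electronic energy above the minimum at the reactant end of the path in the gas phase, always with the saddle point and the minima on both sides as optimised at B3LYP-D3(BJ)/def2-SVP, comes to 85.4 kcal/mol at B3LYP-D3(BJ)/def2-SVP, 86.5 kcal/mol at B3LYP/def2-SVP and 93.7 kcal/mol at ωB97M-V/def2-TZVP.

Now the two ends of the path. How far apart do their minima lie? The calculation gives a reaction energy of 41.2 kcal/mol in electronic energy between the minima at the two ends of the path at B3LYP-D3(BJ)/def2-SVP in the gas phase. One single point brings a reaction energy of 39.4 kcal/mol in electronic energy between the minima at the two ends of the path at B3LYP/def2-SVP//B3LYP-D3(BJ)/def2-SVP in the gas phase. The remaining level brings a reaction energy of 36.1 kcal/mol in electronic energy between the minima at the two ends of the path at ωB97M-V/def2-TZVP//B3LYP-D3(BJ)/def2-SVP in the gas phase.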